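`O=[C:6]=[CH:7]F.CCC(C)=[C:3]=[O:2]`

Two new bonds have to be made in this step: C7-C3 forms and C6-O2 forms. Nothing else is lost outright, but C7-C6 drops to a single bond, and C3-O2 drops to a single bond. In `O=[C:6]=[CH:7]F`, C6 stands between its oxygen and C7, which bears the fluorine. In `CCC(C)=[C:3]=[O:2]`, O2 is double-bonded to C3, and C3 is double-bonded to the carbon with the methyl and ethyl groups. In the drawn product `CC/C(C)=[C:3]1/[O:2][C:6](=O)[C@@H:7]1F`, C3, C7, C6 and O2 make up a four-membered ring; C6 keeps its carbonyl oxygen, C7 keeps the fluorine, and C3 keeps its double bond to the carbon with the methyl and ethyl groups. The step drawn here, read from left to right, is a [2+2] cycloaddition of two ketenes to a 4-alkylidene beta-lactone (the diketene type).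

The saddle point of this step and the minima on both sides were optimised at B3LYP-D3(BJ)/def2-SVP in gas phase, and every other level is a single point on those geometries. How high is the barrier at the geometry's own level? What does each of the other levels do to it, and how far does the reaction energy differ from level to level? Energies are given in electronic energy at B3LYP-D3(BJ)/def2-SVP in the gas phase, unless something else is named, and a barrier is counted from the separated molecules.

The dispersion term is the first thing to take up. At B3LYP-D3(BJ)/def2-SVP, in electronic energy, the D3(BJ) dispersion term lowers the barrier, counted from the separated molecules, by 5.0 kcal/mol. Two levels with another basis set come next. Going from B3LYP-D3(BJ)/def2-SVP to B3LYP-D3(BJ)/6-31G(d)//B3LYP-D3(BJ)/def2-SVP, in electronic energy in the gas phase, lowers the barrier, counted from the separated molecules, by 2.4 kcal/mol. Going from B3LYP-D3(BJ)/def2-SVP to B3LYP-D3(BJ)/def2-TZVP//B3LYP-D3(BJ)/def2-SVP, in electronic energy in the gas phase, raises the barrier, counted from the separated molecules, by 2.1 kcal/mol. Two levels remain, each with a different density functional and a different basis set. Going from B3LYP-D3(BJ)/def2-SVP to M06-2X/6-31G(d)//B3LYP-D3(BJ)/def2-SVP, in electronic energy in the gas phase, raises the barrier, counted from the separated molecules, by 1.1 kcal/mol. Going from B3LYP-D3(BJ)/def2-SVP to PBE0-D3(BJ)/def2-TZVP//B3LYP-D3(BJ)/def2-SVP, in electronic energy in the gas phase, moves the barrier, counted from the separated molecules, by 0.7 kcal/mol, which counts as about the same. Now the barriers themselves, in the same order of levels. The barrier in electronic energy above the separated molecules in the gas phase, always with the saddle point and the minima on both sides as optimised at B3LYP-D3(BJ)/def2-SVP, comes to 11.9 kcal/mol at B3LYP-D3(BJ)/def2-SVP, 16.9 kcal/mol at B3LYP/def2-SVP, 9.5 kcal/mol at B3LYP-D3(BJ)/6-31G(d), 14.0 kcal/mol at B3LYP-D3(BJ)/def2-TZVP, 13.1 kcal/mol at M06-2X/6-31G(d) and 11.3 kcal/mol at PBE0-D3(BJ)/def2-TZVP.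

Now the reaction energy, level by level in the same order. The geometry's own level yields a reaction energy in electronic energy between the separate, relaxed molecules of the two sides at B3LYP-D3(BJ)/def2-SVP in the gas phase that comes to -43.5 kcal/mol. Next stands a reaction energy in electronic energy between the separate, relaxed molecules of the two sides at B3LYP/def2-SVP//B3LYP-D3(BJ)/def2-SVP in the gas phase that comes to -39.5 kcal/mol. The third entry is a reaction energy in electronic energy between the separate, relaxed molecules of the two sides at B3LYP-D3(BJ)/6-31G(d)//B3LYP-D3(BJ)/def2-SVP in the gas phase that comes to -45.2 kcal/mol. Then comes a reaction energy in electronic energy between the separate, relaxed molecules of the two sides at B3LYP-D3(BJ)/def2-TZVP//B3LYP-D3(BJ)/def2-SVP in the gas phase that comes to -37.1 kcal/mol. The calculation next gives a reaction energy in electronic energy between the separate, relaxed molecules of the two sides at M06-2X/6-31G(d)//B3LYP-D3(BJ)/def2-SVP in the gas phase that comes to -48.7 kcal/mol. The series of six closes with a reaction energy in electronic energy between the separate, relaxed molecules of the two sides at PBE0-D3(BJ)/def2-TZVP//B3LYP-D3(BJ)/def2-SVP in the gas phase that comes to -46.4 kcal/mol.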